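A forecaster working blind could see the drawn structures, the bonds that change, the level and the medium, and could see no energy, no length and no bond order. The reactant `O=[C:6]1[O:2][CH2:4][CH:7]=[CH:3][C@H:5]1c1ccco1` is a six-membered lactone with a furan ring on one ring carbon. C5 carries the furan ring and is bonded to C3 and to the carbonyl carbon C6. C6 is joined to the ring oxygen O2, O2 to the methylene carbon C4, and C4 to C7. C7 and C3 share the ring double bond. The products are carbon dioxide, `O=[C:6]=[O:2]`, and the diene `[CH2:4]=[CH:7]/[CH:3]=[CH:5]/c1ccco1`, which keeps the furan ring on C5. Two bonds break, C5-C6 and C4-O2. C5-C3 and C7-C4 each rise to a double bond, C3-C7 drops to a single bond, and O2-C6 rises to a double bond. C6 and O2 leave with the carbonyl oxygen as carbon dioxide, and C5, C3, C7 and C4 remain as the four-carbon chain of the diene.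

The forecaster pictured a concerted cycloreversion of the ring. The forecaster reasoned that the extrusion should be demanding because two sigma bonds must stretch in the same event. It argued that the departing carbon dioxide should gain its full stabilization only once nearly linear. Two features were expected to lower the cost. The furan ring should stabilize the partial radical or cationic character gathering on C5 as C5-C6 lengthens. The forecaster judged the allylic C4-O2 bond to be weak and polarizable, so that it should stretch at a small penalty. The barrier was therefore expected to lie somewhat below that of an unsubstituted case. The two breaking bonds were expected to differ at the saddle point. The forecaster argued that the oxygen end should be stabilized as it takes on carboxylate-like character. C4-O2 should then be the less stretched of the two relative to its starting length. Furan stabilization of C5 should make C5-C6 the longer and more advanced bond. The forecaster concluded that the transition state should be central.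

For the energies of this step, the level is ωB97M-V/def2-TZVP//B3LYP-D3(BJ)/def2-SVP in the gas phase and the energies are given in electronic energy, unless something else is named; a barrier is counted from the reactant at its lowest located minimum. Between the two sides of the reaction, the calculation places a -5.5 kcal/mol reaction energy in electronic energy between the separate, relaxed molecules of the two sides at ωB97M-V/def2-TZVP//B3LYP-D3(BJ)/def2-SVP in the gas phase. The climb to the saddle point comes next. Keeping the structures of the saddle point and of the minima on both sides as B3LYP-D3(BJ)/def2-SVP gave them, the barrier in electronic energy above the reactant at its lowest located minimum in the gas phase is 36.4 kcal/mol at B3LYP-D3(BJ)/def2-SVP, 35.9 kcal/mol at B3LYP/6-31G(d), 42.9 kcal/mol at M06-2X/6-311+G(d,p), 42.2 kcal/mol at ωB97X-D/def2-TZVP and 42.9 kcal/mol at ωB97M-V/def2-TZVP. The blind forecast of 38.0 kcal/mol for the barrier in electronic energy above the reactant at its lowest located minimum at ωB97M-V/def2-TZVP//B3LYP-D3(BJ)/def2-SVP in the gas phase was 4.9 kcal/mol too low. Two continuum models of the medium enter at one of the smaller of these basis sets. Going from the gas phase to a conductor-like polarizable continuum model of acetonitrile at B3LYP-D3(BJ)/def2-SVP, in electronic energy, lowers the barrier, counted from the reactant at its lowest located minimum, by 1.3 kcal/mol. Going from the gas phase to a conductor-like polarizable continuum model of toluene at B3LYP-D3(BJ)/def2-SVP, in electronic energy, moves the barrier, counted from the reactant at its lowest located minimum, by 0.6 kcal/mol, which counts as about the same.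

The geometry comes next, beginning with the carbon-carbon bond of the ring. The optimised structures have a C5-C6 distance of 1.54 Å at the reactant end of the path and a C5-C6 distance of 1.89 Å at the transition state. The forecast of 2.30 Å for C5-C6 was 0.41 Å too long. For the carbon-oxygen bond of the ring, the same two structures give a C4-O2 distance of 1.43 Å at the reactant end of the path and a C4-O2 distance of 2.02 Å at the transition state. The forecast of 2.05 Å for C4-O2 was 0.03 Å too long, which counts as a hit. The forecast that C4-O2 would be the less stretched of the two, and C5-C6 the longer, does not hold.

For what happens to the electrons, the bond orders are of Wiberg's kind, in the IAO basis and the charges are IAO charges, at B3LYP-D3(BJ)/def2-SVP. The calculation places O2 with a charge of -0.32 e at the reactant end of the path and O2 with a charge of -0.39 e at the transition state. Beside them stand C5 with a charge of -0.18 e at the reactant end of the path and C5 with a charge of -0.20 e at the transition state. Then come C6 with a charge of 0.52 e at the reactant end of the path and C6 with a charge of 0.53 e at the transition state. The fourth pair is C4 with a charge of -0.05 e at the reactant end of the path and C4 with a charge of -0.08 e at the transition state. The two breaking bonds come to a bond order of 0.51 for C5-C6 and a bond order of 0.36 for C4-O2. Three other bonds show a bond order of 1.27 for C5-C3, a bond order of 1.42 for C7-C4 and a bond order of 1.51 for O2-C6. The double bond of the drawn ring carries a bond order of 1.47 for C3-C7. C5-C6 stands at 45% of its change in bond order, and C4-O2 stands at 61% of its change in bond order. The two breaking bonds have made 53% of their change in bond order on average. At the transition state, C5-C6 is less advanced than C4-O2. The forecast that C5-C6 would be the more advanced bond does not hold. The path runs in one stage. On the look of the saddle point, the blind forecast that the transition state would be central holds: the saddle point is central.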